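In `C/[N+:8]([O-:2])=[CH:7]/c1cccs1.O=C[CH:6]=[CH2:9]>>C[N:8]1[O:2][CH2:9][C@@H:6](C=O)[C@H:7]1c1cccs1`, the bonds that have to be made are C7-C6 and O2-C9. On the way, C7-N8 drops to a single bond and C6-C9 drops to a single bond. The formal charges on N8 and O2 in the starting structure are gone in the product. N8 keeps its methyl group, C7 keeps its thiophene ring and C6 keeps its formyl group, while C9, the methylene end of the alkene, becomes bonded to O2. In the product, O2, N8, C7, C6 and C9 make up a five-membered ring, with stereocentres at C6 and C7. The step drawn here, read from left to right, is a 1,3-dipolar cycloaddition of a nitrone to an alkene.

The saddle point of this step and the minima on both sides were optimised at B3LYP-D3(BJ)/def2-SVP in the gas phase; each other level discussed here is a single point on those geometries. The saddle point in question has the exo shape, with formyl as the reference group, and it is s-trans at the non-reacting carbonyl group on C6. Two matters are open. What happens to the barrier when only the basis set is exchanged? And what happens when functional and basis set are exchanged at once?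

What follows is electronic energy at B3LYP-D3(BJ)/def2-SVP in the gas phase, with each barrier counted from the complex of the two partners, wherever nothing else is named. Take a change of basis set alone: from B3LYP-D3(BJ)/def2-SVP to B3LYP-D3(BJ)/6-31G(d)//B3LYP-D3(BJ)/def2-SVP the barrier, counted from the complex of the two partners, moves by 0.7 kcal/mol: the two values count as about the same; both barriers are in electronic energy in the gas phase. A second basis set, with the functional kept, is the next case: from B3LYP-D3(BJ)/def2-SVP to B3LYP-D3(BJ)/def2-TZVP//B3LYP-D3(BJ)/def2-SVP the barrier, counted from the complex of the two partners, rises by 3.1 kcal/mol; both barriers are in electronic energy in the gas phase. The remaining level differs from the geometry's own in both functional and basis set: from B3LYP-D3(BJ)/def2-SVP to ωB97X-D/def2-TZVP//B3LYP-D3(BJ)/def2-SVP the barrier, counted from the complex of the two partners, rises by 3.7 kcal/mol; both barriers are in electronic energy in the gas phase.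

Now for the barriers themselves, in that order of levels. For this one saddle point, the barrier in electronic energy above the complex of the two partners in the gas phase, always with the saddle point and the minima on both sides as optimised at B3LYP-D3(BJ)/def2-SVP, comes to 17.4 kcal/mol at B3LYP-D3(BJ)/def2-SVP, 16.7 kcal/mol at B3LYP-D3(BJ)/6-31G(d), 20.5 kcal/mol at B3LYP-D3(BJ)/def2-TZVP and 21.1 kcal/mol at ωB97X-D/def2-TZVP.

The minima at the two ends of the path raise the same question, and the answer starts at the geometry's own level. There the step has a -6.7 kcal/mol reaction energy between the minima at the two ends of the path, in electronic energy at B3LYP-D3(BJ)/def2-SVP in the gas phase. The first exchange of basis set gives a -8.4 kcal/mol reaction energy between the minima at the two ends of the path, in electronic energy at B3LYP-D3(BJ)/6-31G(d)//B3LYP-D3(BJ)/def2-SVP in the gas phase. The second gives a -2.1 kcal/mol reaction energy between the minima at the two ends of the path, in electronic energy at B3LYP-D3(BJ)/def2-TZVP//B3LYP-D3(BJ)/def2-SVP in the gas phase. With functional and basis set both exchanged, the step has a -11.9 kcal/mol reaction energy between the minima at the two ends of the path, in electronic energy at ωB97X-D/def2-TZVP//B3LYP-D3(BJ)/def2-SVP in the gas phase.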